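The step as drawn runs `O=C1CC[N+:4](=[CH2:5])[N-:2]1.N#CC[CH:9]=[CH2:6]>>N#CC[C@@H:9]1[CH2:5][N:4]2CCC(=O)[N:2]2[CH2:6]1`. On the left stands a five-membered ring in which N2 and N4 are bonded to each other. N2 carries the formal negative charge and sits next to the carbonyl carbon, while N4 carries the formal positive charge and a double bond to the methylene end C5. In the alkene, C6 is a methylene end, and C9 bears one hydrogen and the cyanomethyl group. As drawn, from left to right, this step is a 1,3-dipolar cycloaddition of an azomethine imine to an alkene.

Which bonds have to change? Two bonds form: C5-C9 and N2-C6. C5-N4 drops to a single bond, and C9-C6 drops to a single bond. The product `N#CC[C@@H:9]1[CH2:5][N:4]2CCC(=O)[N:2]2[CH2:6]1` has two five-membered rings that share the bond between the two nitrogens, and the cyanomethyl group stays on C9.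

Where was the saddle point found? The saddle point and the minima on both sides were optimised at B3LYP-D3(BJ)/def2-SVP, and every other level is a single point on those geometries. The saddle point has the endo shape. What follows is electronic energy at B3LYP-D3(BJ)/def2-SVP in the gas phase, with each barrier counted from the separated molecules, wherever nothing else is named.

What does each other level do to the barrier of this one saddle point, and how high does the barrier stand at each of them? Start with the dispersion term at the geometry's own level. At B3LYP-D3(BJ)/def2-SVP, in electronic energy, the D3(BJ) dispersion term lowers the barrier, counted from the separated molecules, by 9.1 kcal/mol.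

What happens when the basis set alone changes? Going from B3LYP-D3(BJ)/def2-SVP to B3LYP-D3(BJ)/6-31G(d)//B3LYP-D3(BJ)/def2-SVP, in electronic energy in the gas phase, moves the barrier, counted from the separated molecules, by 0.8 kcal/mol: the two values count as about the same.

And what of the other functional, taken with two basis sets in turn? Going from B3LYP-D3(BJ)/def2-SVP to ωB97X-D/6-311+G(d,p)//B3LYP-D3(BJ)/def2-SVP, in electronic energy in the gas phase, raises the barrier, counted from the separated molecules, by 3.5 kcal/mol. The second basis set is the last case. Going from B3LYP-D3(BJ)/def2-SVP to ωB97X-D/def2-TZVP//B3LYP-D3(BJ)/def2-SVP, in electronic energy in the gas phase, raises the barrier, counted from the separated molecules, by 6.0 kcal/mol.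

That settles the shifts, and the barriers themselves come next, in the same order. The calculation opens with a barrier that comes to 5.3 kcal/mol in electronic energy above the separated molecules at B3LYP-D3(BJ)/def2-SVP in the gas phase. Its next entry is a barrier that comes to 14.4 kcal/mol in electronic energy above the separated molecules at B3LYP/def2-SVP//B3LYP-D3(BJ)/def2-SVP in the gas phase. Then comes a barrier that comes to 4.5 kcal/mol in electronic energy above the separated molecules at B3LYP-D3(BJ)/6-31G(d)//B3LYP-D3(BJ)/def2-SVP in the gas phase. The same saddle point carries a barrier that comes to 8.8 kcal/mol in electronic energy above the separated molecules at ωB97X-D/6-311+G(d,p)//B3LYP-D3(BJ)/def2-SVP in the gas phase, and a barrier that comes to 11.3 kcal/mol in electronic energy above the separated molecules at ωB97X-D/def2-TZVP//B3LYP-D3(BJ)/def2-SVP in the gas phase closes the row.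

What about the two ends of the step, product against reactants? The calculation sets out from a reaction energy that comes to -42.9 kcal/mol in electronic energy between the separate, relaxed molecules of the two sides at B3LYP-D3(BJ)/def2-SVP in the gas phase. Beside it stands a reaction energy that comes to -35.9 kcal/mol in electronic energy between the separate, relaxed molecules of the two sides at B3LYP/def2-SVP//B3LYP-D3(BJ)/def2-SVP in the gas phase. Then comes a reaction energy that comes to -42.3 kcal/mol in electronic energy between the separate, relaxed molecules of the two sides at B3LYP-D3(BJ)/6-31G(d)//B3LYP-D3(BJ)/def2-SVP in the gas phase. Next is a reaction energy that comes to -46.2 kcal/mol in electronic energy between the separate, relaxed molecules of the two sides at ωB97X-D/6-311+G(d,p)//B3LYP-D3(BJ)/def2-SVP in the gas phase. The row ends with a reaction energy that comes to -43.6 kcal/mol in electronic energy between the separate, relaxed molecules of the two sides at ωB97X-D/def2-TZVP//B3LYP-D3(BJ)/def2-SVP in the gas phase.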